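`CN(C)C(=O)c1cccc([C:10]2=[CH:2][C:4](=[O:8])[C:6](=[O:3])[O:5]2)c1`

O5-C6 and C6-C4 are the bonds to keep your eye on, and you find them in the reaction as drawn: `CN(C)C(=O)c1cccc([C:10]2=[CH:2][C:4](=[O:8])[C:6](=[O:3])[O:5]2)c1>>CN(C)C(=O)c1cccc([C:10]([CH:2]=[C:4]=[O:8])=[O:5])c1.[C-:6]#[O+:3]`. The step drawn here, read from left to right, is a loss of carbon monoxide from a furan-2,3-dione to an alpha-oxoketene.

Start with the left side. What does the reactant contain? You have a five-membered ring of C10, C2, C4, C6 and O5. O5 is the ring oxygen and links C6 to C10. C10 and C2 share a double bond, and C4 and C6 are neighbouring carbonyl carbons, C4 carrying O8 and C6 carrying O3.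

What sits at the reacting atoms? C10 bears a benzene ring, and the dimethylamide group stands on that ring, meta to C10. C2 bears one hydrogen. C4 and C6 bear nothing beyond their ring neighbours and their oxygens.

Now the changes. Two bonds break, O5-C6 and C6-C4, and you can see that no new bond forms between atoms that were apart. Which atoms leave? C6 and O3, as one molecule of carbon monoxide, whose C6-O3 link is drawn triple, where the reactant has it double. In the other product, O5-C10 rises to a double bond, C2-C10 drops to a single bond and C4-C2 rises to a double bond. C4-O8 is drawn double on both sides.

What is new in that open-chain product? You now have a ketone at C10, next to a ketene unit running from C2 through C4 to O8.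

Geometries from B3LYP-D3(BJ)/def2-SVP; on them electronic energies in the gas phase, barriers from the reactant at its lowest located minimum. -1.2 kcal/mol: by so much this step's barrier moves from M06-2X/def2-TZVP, 29.1 kcal/mol, to ωB97M-V/def2-TZVP, 27.9 kcal/mol. Its class, 219 steps computed alike, has a median of -1.0 kcal/mol for that change, with eight of ten from -1.5 kcal/mol to -0.4 kcal/mol: this step lies inside that span. In eight of ten or more of these steps the class's median, added to the barrier at M06-2X/def2-TZVP, gave the barrier at ωB97M-V/def2-TZVP to within 0.6 kcal/mol: on a next step of the class computed alike allow for that much. This step's own sum, 28.1 kcal/mol, misses its barrier at ωB97M-V/def2-TZVP by 0.2 kcal/mol: within the allowance.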